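`C[C:9]#[N+:4][CH-:10][C:2]1=[C:6]([CH3:5])CCCC1`

Where does H5 stand at the saddle point of its passage from C5 to C9? The step as drawn is `C[C:9]#[N+:4][CH-:10][C:2]1=[C:6]([CH3:5])CCCC1>>C/[CH:9]=[N:4]/[CH:10]=[C:2]1/CCCC[C:6]1=[CH2:5]`. As drawn, from left to right, this step is a [1,6] shift of hydrogen from a methyl group, cis to the dipole on the far carbon of the vinyl group, to the nitrile carbon of a C-vinyl nitrile ylide, giving a 2-azatriene.

The drawing fixes the bonds that must change. H5-C5 breaks and H5-C9 forms, one bond of each kind, both at the same hydrogen. C5 is the methyl carbon on C6, a member of a six-membered ring. C6 is double-bonded to C2, and C2 bears C10, the carbon with the formal negative charge. C10 is joined to N4, the formally positive nitrogen, and N4 is triply bonded to C9, which carries a methyl group of its own. The chain C5, C6, C2, C10, N4, C9 therefore has the hydrogen at one end and its destination at the other. In the drawn product, C5-C6 rises to a double bond, C2-C10 rises to a double bond, C6-C2 drops to a single bond and N4-C9 drops to a double bond.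

What, then, does the structure at the saddle point look like? The optimised structure has a single imaginary frequency of 1156i cm-1; of the stretching of the two forming and breaking bonds in the imaginary mode, H5-C9 makes up 51%. H5-C5 at the transition state, 1.32 Å, is shorter than H5-C9, 1.41 Å. For comparison, the calculation has H5-C5 at 1.11 Å at the reactant end of the path and H5-C9 at 1.11 Å at the product end of the path.

How far has each bond to H5 come? The charges are IAO charges and the bond orders are of Wiberg's kind, in the IAO basis, at B3LYP-D3(BJ)/def2-SVP. In terms of bond order, H5-C9 stands at 44% of its change in bond order at the transition state, and H5-C5 stands at 45% of its change in bond order. At the transition state, H5-C5 and H5-C9 are about equally far along, with a synchronicity of 0.99 at the transition state. On the scale of the whole path, the saddle point is central, and the path has a single stage.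

And the carbon frame between the two ends of the chain? There the calculation places a C5-C6 bond order of 1.25 at the transition state, a C2-C10 bond order of 1.28 and a C6-C2 bond order of 1.49.

What charge does the hydrogen carry in transit, and what of the carbon that receives it? The migrating atom appears as H5 with a charge of 0.13 e at the reactant end of the path and H5 with a charge of 0.12 e at the transition state. The receiving carbon appears as C9 with a charge of -0.05 e at the reactant end of the path and C9 with a charge of 0.03 e at the transition state.

How high is the climb to this structure, and where does the step end? What follows is electronic energy at ωB97X-D/def2-TZVP on geometries from B3LYP-D3(BJ)/def2-SVP in the gas phase, with each barrier counted from the reactant at its lowest located minimum, wherever nothing else is named. The calculation gives a barrier that comes to 16.2 kcal/mol above the reactant at its lowest located minimum, in electronic energy at ωB97X-D/def2-TZVP//B3LYP-D3(BJ)/def2-SVP in the gas phase. The step closes with a reaction energy that comes to -22.8 kcal/mol between the reactant and the product, each at its lowest located minimum, in electronic energy at ωB97X-D/def2-TZVP//B3LYP-D3(BJ)/def2-SVP in the gas phase.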